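Problem. Two imines meet in the reaction `[H]/[N:2]=[CH:4]\N.CC/[C:8](=[N:3]/[H])[CH3:6]>>CC[C:8]#[N:3].N[CH:4]([NH2:2])[CH3:6]`. How high is the barrier, and which of the two new bonds, N2-H3 or C4-C6, is further along at the transition state? Bond orders (Wiberg, IAO basis) and IAO charges are ours, at B3LYP-D3(BJ)/def2-SVP on the geometries of the RGD1 data set. The saddle point and the energies are that set's own: electronic energies at B3LYP-D3/TZVP in the gas phase, each side as the set optimised it, each molecule on its own. The set assigned the saddle point to this reaction with a trained classifier, and it reports no path followed from it at a DFT level.

Solution. Read the structures before anything else. In the reactant `CC/[C:8](=[N:3]/[H])[CH3:6]` the carbon C8 carries an ethyl group, the methyl carbon C6 and a double bond to N3, and N3 carries H3. In the reactant `[H]/[N:2]=[CH:4]\N` the carbon C4 has an amino group and a double bond to N2. On the product side stand the nitrile `CC[C:8]#[N:3]` and the diamine `N[CH:4]([NH2:2])[CH3:6]`.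

Setting the two sides next to each other gives the list of changes. C6-C8 breaks and H3-N3 breaks. C4-C6 forms and N2-H3 forms. In the drawn structures C8-N3 goes from double to triple, and C4-N2 drops to a single bond. The methyl group and the hydrogen both change partners, and the reacting atoms C4, C6, C8, N3, H3 and N2 form a ring of six atoms at the transition state.

What does that ring look like at the saddle point? The optimised structure has lengths of 2.52 Å for C4-C6 and 1.06 Å for N2-H3 and 2.28 Å for C6-C8 and 1.67 Å for H3-N3 at the transition state.

How far has each of the two new bonds come? For the hydrogen, N2-H3 has made 78% of its change in bond order. For the methyl carbon, C4-C6 has made 25% of its change in bond order. In bond orders, the bond order of N2-H3 at the transition state, 0.72, is larger than that of C4-C6, 0.25. That gives the ranking asked for: N2-H3 is further along than C4-C6 at the transition state.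

How do the two breaking bonds stand? Here C6-C8 has made 66% of its change in bond order at the transition state, and H3-N3 has made 82% of its change in bond order.

Where does the saddle point lie overall? In the calculation the saddle point is late.

How high is the climb? The calculation finds a 59.8 kcal/mol barrier above the separate reactants. Between the two sides it gives a -3.6 kcal/mol reaction energy. The way back has a reverse barrier above the separate products that comes to 63.4 kcal/mol.

Answer: a barrier of 59.8 kcal/mol above the separate reactants at B3LYP-D3/TZVP; N2-H3 further along than C4-C6 at the transition state. A second calculation, at the more reliable ωB97M-V/def2-TZVP//B3LYP-D3(BJ)/def2-SVP and with each molecule at its lowest located minimum, gives this step a forward barrier of 67.4 kcal/mol.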